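Groups on and next to the reacting atoms, read straight off the drawing: `[BH3-:1][NH3+:3].C[C@@H](c1cccc(C#N)c1)[CH:5]=[O:6]>>[BH2:1][NH2:3].C[C@@H](c1cccc(C#N)c1)[CH2:5][OH:6]`. As drawn, from left to right, this step is a transfer of two hydrogens from an amine borane to a carbonyl group.

Left partner first, `[BH3-:1][NH3+:3]`: this is ammonia borane, with B1 and N3 joined by a single bond, a formal minus on B1 and a formal plus on N3. B1 carries three hydrogens, H1 among them; the other two are unlabelled and stay put. N3 also carries three hydrogens, H3 among them, and likewise two that stay. Apart from the B1-N3 link, only hydrogen sits on either atom.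

The other partner, `C[C@H]([CH:5]=[O:6])c1cccc(C#N)c1`, is an aldehyde. C5 bears its own unnamed hydrogen, the double bond to O6, and a carbon neighbour. That neighbour is a stereocentre carrying a methyl group, a hydrogen and a benzene ring, and the ring has a cyano group meta to the point of attachment. O6 is bonded to C5 alone.

Note to self on the changes: two bonds form and two break. H1 goes from B1 to C5: B1-H1 breaks, H1-C5 forms. H3 goes from N3 to O6: H3-N3 breaks, H3-O6 forms. C5-O6 drops to a single bond. B1-N3 is drawn as a single bond on both sides.

New in the products: `C[C@H]([CH2:5][OH:6])c1cccc(C#N)c1` is an alcohol, with H3-O6 as its hydroxyl bond and H1 as a new hydrogen on C5, and `[BH2:1][NH2:3]` is aminoborane, neutral as drawn, with B1 and N3 each three-coordinate. The cyano group, the methyl group and the stereocentre stand unchanged in the drawing.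

Counted from the complex of the two partners: electronic energies, gas phase, geometries from B3LYP-D3(BJ)/def2-SVP throughout. From the separated molecules this step's barrier at M06-2X/def2-TZVP reads -1.2 kcal/mol: the minus sign means that the saddle point lies below them; they first bind to a complex 10.4 kcal/mol below them, and from that complex the barriers here are counted. This step's barrier reads 9.2 kcal/mol at M06-2X/def2-TZVP and 11.2 kcal/mol at ωB97M-V/def2-TZVP, a move by +2.0 kcal/mol. Over 155 steps of the class, computed alike, that change has a median of +2.3 kcal/mol; its middle eight tenths run from +1.7 kcal/mol to +2.9 kcal/mol: this step lies inside that span. A next step of this class computed alike: its barrier at M06-2X/def2-TZVP plus the class's median, give or take 0.6 kcal/mol, is what to expect at ωB97M-V/def2-TZVP: it held in eight of ten or more of these steps. For this step too the sum came within the allowance: 11.5 kcal/mol, 0.3 kcal/mol from its barrier at ωB97M-V/def2-TZVP; without the median added the miss is 2.0 kcal/mol; this step is itself among the 155 steps counted.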